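Take this reaction as drawn, and read off the groups on and next to its reacting atoms: `CC(=O)[C:8]#[N+:1][N-:9]C.CO[C:5]#[CH:6]>>CO[c:5]1[c:8](C(C)=O)[n:1][n:9](C)[cH:6]1`. The step drawn here, read from left to right, is a 1,3-dipolar cycloaddition of a nitrile imine to an alkyne. What sits where in the nitrile imine, `CC(=O)[C:8]#[N+:1][N-:9]C`? Its reacting part is a chain of three atoms: C8, N1 and N9. An acetyl group sits on C8, with the carbonyl carbon of that group bonded directly to C8. C8 is joined to N1 by a triple bond, and N1 carries the formal positive charge. N1 is joined to N9 by a single bond, and N9 carries the formal negative charge and a methyl group. The two ends of the chain are C8 and N9, and the middle atom, N1, bears no group at all.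

And the partner? In the alkyne, `CO[C:5]#[CH:6]`, C5 and C6 are joined by a triple bond. C5 carries a methoxy group through its oxygen, and C6 carries a single hydrogen. Neither reactant holds a ring.

Which bonds change? Two bonds form, and each joins an end of the chain to a carbon of the alkyne: C8-C5 is a new bond, and N9-C6 is a new bond. No bond breaks, and no atom leaves: the product holds every atom of both reactants. C8-N1 and C5-C6 are triple bonds on the left of the arrow; on the right neither is triple, and each lies in the new ring.

What is new in the product, `CO[c:5]1[cH:6][n:9](C)[n:1][c:8]1C(C)=O`? A five-membered ring of three carbons and two nitrogens has closed. On that ring, C8 bears the acetyl group, C5 the methoxy group, C6 its hydrogen and N9 the methyl group, while N1 bears no group. The formal charges of the left side are absent from the product as drawn.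

In this class two molecules meet at the saddle point; level, geometries and harmonic frequencies: B3LYP-D3(BJ)/def2-SVP; ideal gases, 298.15 K, 1 atm each; barriers count from the separated molecules. Added here are the changes in zero-point energy and thermal enthalpy and the entropy term, which is minus the temperature times the change in entropy. 5.5 kcal/mol in electronic energy, 19.0 kcal/mol in free energy: a correction of +13.5 kcal/mol. The entropy term alone comes to +13.3 kcal/mol: at the saddle point two molecules move as one unit, and free motion has turned into vibration. Over 108 counted reactions of the class: a median of +12.3 kcal/mol, +11.3 kcal/mol to +13.9 kcal/mol for four in five; here it lies inside that range. What to try on a further reaction of the class: add 12.3 kcal/mol, allow a margin of 1.6 kcal/mol; at least four cases in five stayed inside that. For this reaction the sum is 17.8 kcal/mol, the computed barrier 19.0 kcal/mol: a gap of 1.2 kcal/mol, inside the margin.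

How often such an estimate holds was counted on some computed cases of the class; for further cases it may hold less often.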